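I look at the bonds in `CCc1c(c2c(o1)cccc2)C(c1[c:1]c(OC[CH:7]=[CH2:4])c(cc1Br)Br)=O>>CCc1oc2ccccc2c1C(=O)c1c(cc(c2[c:1]1[C@@H:7](CO2)[CH2:4])Br)Br`. C7-C1 has to form. No bond is drawn as breaking. C4-C7 drops to a single bond. Now the neighbours. C1 is a ring carbon, drawn as a radical. On one side it touches the ring carbon that carries the ether oxygen. On the other side it touches the ring carbon that carries the ketone. That oxygen bears the allyl group: a methylene, then C7, then C4. The benzene ring also has two bromines. In the product I count a new five-membered ring that holds the oxygen. C4 sits outside that ring, drawn as a radical methylene on C7. As drawn, the step is an attack of an aryl radical on an allyl group that closes a five-membered ring. Do the bromines or the ketone change anything at C1? I leave that open. I fix the geometry now. The double bond gives me my baseline: a C4-C7 distance of 1.32 Å at the path's start. How close are C7 and C1 at the top of the climb? I find C7-C1 at 2.34 Å in the transition state, beside C4-C7 measuring 1.34 Å at the transition state. What do the two bonds look like in the new ring system? I read a C7-C1 distance of 1.52 Å at the end of the path, beside C4-C7 at 1.48 Å at the product end. I turn to energies, and I fix the terms: gas-phase electronic energy is meant, counted from the starting minimum. The neural network potential OrbMol v2 yielded both geometries and energies. How high is the climb? I get a barrier that comes to 1.6 kcal/mol. Where does the step finish? I land on a -34.2 kcal/mol reaction energy between the path's two minima. The path began from one starting conformer. The potential was built to copy ωB97M-V/def2-TZVPD.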